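`O=[C:4]=[C:1](F)F.C1COC(C[C:5]#[CH:6])O1`

Two bonds have to be made, C1-C6 and C4-C5, and the drawn reaction is `O=[C:4]=[C:1](F)F.C1COC(C[C:5]#[CH:6])O1>>O=[C:4]1[C:1](F)(F)[CH:6]=[C:5]1CC1OCCO1`. Both new bonds join carbon to carbon and close a ring. The new ring of the product has four atoms. C1-C4 drops to a single bond, and C5-C6 goes from a triple to a double bond.

The step drawn here, read from left to right, is a [2+2] cycloaddition of a ketene with an alkyne to a cyclobutenone.

Partner A is `O=[C:4]=[C:1](F)F`, which bears C1 and C4, and partner B is `[CH:6]#[C:5]CC1OCCO1`, which bears C5 and C6. C1 carries two fluorines, and C4 carries the oxygen. C6 carries a hydrogen, and C5 carries a methylene group joined to a cyclic acetal. That acetal ring has five atoms, two of them oxygen. It stays untouched from one side of the reaction to the other. What is open is the timing: do the two new bonds grow at one pace, or does one of them run ahead?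

The geometry of the saddle point is the place to look, and it has C1-C6 at 2.71 Å and C4-C5 at 1.92 Å at the transition state. At the other end of the path, the product has a C1-C6 distance of 1.51 Å at the product end of the path and a C4-C5 distance of 1.50 Å.

Distances alone leave the progress of each bond open, so bond orders come next. Charges are IAO charges and bond orders are Wiberg bond orders in the IAO basis, at B3LYP-D3(BJ)/def2-SVP. In these terms, C1-C6 stands at 11% of its change in bond order at the transition state, while C4-C5 stands at 36% of its change in bond order. Along the path C4-C5 changes before C1-C6. Does this sequence split the path into separate stages? The path has a single stage. And where between the two ends does the saddle point lie? On average the two forming bonds stand at 23% of their change in bond order at the transition state, and the saddle point is early.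

Which partner gives electrons to the other? The frontier orbitals offer a first look: the gap from the HOMO of partner B to the LUMO of partner A at B3LYP-D3(BJ)/def2-SVP, 4.2 eV, is smaller than the gap from the HOMO of partner A to the LUMO of partner B at B3LYP-D3(BJ)/def2-SVP, 7.7 eV. At the saddle point itself, partner A has taken up 0.22 e of charge at the transition state.

What does it cost to bend each partner into shape? Energies enter here, and for them, unless something else is named, barriers are counted from the separated molecules and given in free energy (low modes after Grimme, 1 M), in the gas phase, at ωB97M-V/def2-TZVP//B3LYP-D3(BJ)/def2-SVP. In the calculation, the electronic distortion energy of partner A at B3LYP-D3(BJ)/def2-SVP in the gas phase, 16.0 kcal/mol, is larger than that of partner B, 4.1 kcal/mol. Set against this stands an electronic interaction energy of -15.9 kcal/mol between the two distorted partners at the transition state at B3LYP-D3(BJ)/def2-SVP in the gas phase.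

How does this balance come out as a barrier? The 16.0 kcal/mol of electronic energy to distort partner A, the 4.1 kcal/mol of electronic energy to distort partner B and the electronic interaction energy of -15.9 kcal/mol between them add up to the barrier of 4.2 kcal/mol in electronic energy above the separated molecules at B3LYP-D3(BJ)/def2-SVP in the gas phase.

How high is the climb in free energy, and where does the step end? The calculation gives a 19.5 kcal/mol barrier above the separated molecules, in free energy (low modes after Grimme, 1 M) at ωB97M-V/def2-TZVP//B3LYP-D3(BJ)/def2-SVP in the gas phase. Across the whole step, the end point is a reaction energy of -58.1 kcal/mol between the separate, relaxed molecules of the two sides, in free energy (low modes after Grimme, 1 M) at ωB97M-V/def2-TZVP//B3LYP-D3(BJ)/def2-SVP in the gas phase.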